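`N#Cc1cc[c:1]([C:4](=O)[N:9]=[N+:6]=[N-:3])cc1>>N#Cc1cc[c:1]([N:9]=[C:4]=O)cc1.[N:6]#[N:3]`
`O=[C:4]([N:9]=[N+:6]=[N-:3])[c:1]1cc(F)cc(F)c1>>[N:3]#[N:6].O=[C:4]=[N:9][c:1]1cc(F)cc(F)c1`
One class holds both reactions shown: taken from left to right as drawn, either one is a Curtius rearrangement.

Same in both the 4-cyanophenyl member and the 3,5-difluorophenyl member: one molecule on the left-hand side, two on the right-hand side, with identical atom labels. On the left, an aryl ring is attached through ring carbon C1 to carbonyl carbon C4. C4 also carries the azide chain N9, N6, N3, with a formal plus on N6 and a formal minus on N3. On the right stand an aryl isocyanate, with C1 on N9 and N9 on C4, and a dinitrogen molecule made of N6 and N3, and no formal charges remain. New on the right: the C1-N9 bond. Gone: C1-C4 and N9-N6. C4-N9 rises to a double bond, and N6-N3 is double on the left, triple on the right.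

The one thing changed is the aryl group, which holds C1 and so sits on C4 on the left and on N9 on the right. The 4-cyanophenyl member has a cyano group on the ring carbon para to C1. The 3,5-difluorophenyl member has fluorine atoms on the two ring carbons meta to C1. These substituents stand on neither an atom whose bonds change nor a neighbour of one, on both sides.

The four numbers rest on the structures optimised in the gas phase; right-hand side less left-hand side, taken between the separate, relaxed molecules of the two sides: that is either member's reaction energy; lower means further towards the negative; at 1.0 kcal/mol or less apart, two reaction energies are too close to call; neither the kind of energy nor the level changes: each number is an electronic reaction energy at B3LYP-D3(BJ)/def2-SVP.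

The reaction energies in the gas phase are -45.1 kcal/mol (the 4-cyanophenyl member) and -44.4 kcal/mol (the 3,5-difluorophenyl member); with a difference of 0.7 kcal/mol no lower member is named.

In a conductor-like polarizable continuum model of acetonitrile the reaction energy of the 4-cyanophenyl member is -45.0 kcal/mol and that of the 3,5-difluorophenyl member -43.8 kcal/mol; the 4-cyanophenyl member's reaction energy is the lower of the two, by 1.2 kcal/mol.

The difference, the 3,5-difluorophenyl member's reaction energy less the 4-cyanophenyl member's, is itself a reaction energy: that of a formal exchange, the 3,5-difluorophenyl member's reaction run forwards and the 4-cyanophenyl member's run backwards.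

On going from the gas phase to the conductor-like model of acetonitrile the reaction energy of the 4-cyanophenyl member shifts by +0.1 kcal/mol, the one of the 3,5-difluorophenyl member by +0.6 kcal/mol; the difference between the two changes by 0.5 kcal/mol, from +0.7 kcal/mol to +1.2 kcal/mol.

The count for this class covers 297 pairs built from 203 reactions: one reaction energy shifts by 0.6 kcal/mol and a pair's difference by 0.4 kcal/mol (median sizes); in eight pairs out of ten the difference changes by 0.9 kcal/mol at most; of 148 pairs with a lower member in the gas phase, that member is still the lower in the conductor-like model of acetonitrile in 124, the other one in none, and the call is too close in 24; the pairs counted for the class include this pair.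

If a further pair from the class is to be judged, carry the difference in the gas phase over unchanged; eight times out of ten the difference in the conductor-like model of acetonitrile lies within 0.9 kcal/mol of that; the lower member stays the lower in 124 of 148 pairs that can be ranked; a difference changes by 0.4 kcal/mol in the median, a reaction energy on its own shifts by 0.6 kcal/mol: more, though not twice as much; the counts compare one setting with the other and give no verdict on the continuum model.

Carried over unchanged, this pair's difference would be off by 0.5 kcal/mol, within the 0.9 kcal/mol allowed; no ranking can be given in the gas phase; in the conductor-like model of acetonitrile the 4-cyanophenyl member is the lower.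

How often such an estimate holds was counted on some computed cases of the class; for further cases it may hold less often.

On the same geometries the more reliable ωB97M-V/def2-TZVP gives gas-phase reaction energies of -54.0 kcal/mol for the 4-cyanophenyl member and -53.4 kcal/mol for the 3,5-difluorophenyl member.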